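`c1csc(/[CH:8]=[CH:9]/[CH:2]=[CH2:1])c1.[CH2:7]=[CH2:3]`

Two new bonds have to be made here, C1-C7 and C8-C3, and none has to be broken outright. The diene `c1csc(/[CH:8]=[CH:9]/[CH:2]=[CH2:1])c1` carries a thiophene ring on C8 and ends in the methylene carbon C1. Its partner is ethene, `[CH2:7]=[CH2:3]`.

What happens to the bonds that are already there? In the drawn structures C1-C2 drops to a single bond, C9-C8 drops to a single bond, and C7-C3 drops to a single bond. In the middle of the diene, C2-C9 rises to a double bond. The result is `c1csc([C@H:8]2[CH:9]=[CH:2][CH2:1][CH2:7][CH2:3]2)c1`, a cyclohexene in which C8 bears the thiophene ring and has become a stereocentre.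

What shape does the saddle point have? The reacting atoms C1, C2, C9, C8, C3 and C7 form a ring of six atoms there. The saddle point and the minima on both sides of it were optimised at B3LYP-D3(BJ)/def2-SVP in the gas phase. Every other level enters as a single point on those structures.

How high is the barrier, and how does its value depend on the level that is named with it? A convention comes before any energy: barriers are counted from the separated molecules; unless something else is named they are given in electronic energy, in the gas phase, at B3LYP-D3(BJ)/def2-SVP.

At the level of the geometries, the climb from diene and ethene to the saddle point comes out as a 16.0 kcal/mol barrier in electronic energy above the separated molecules at B3LYP-D3(BJ)/def2-SVP in the gas phase.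

What does the same functional and basis set give once the correction term in its name is left off? The single points yield a 24.4 kcal/mol barrier in electronic energy above the separated molecules at B3LYP/def2-SVP//B3LYP-D3(BJ)/def2-SVP in the gas phase.

What do the two levels of the next family give? With the first basis set the calculation finds a 17.5 kcal/mol barrier in electronic energy above the separated molecules at M06-2X/6-31G(d)//B3LYP-D3(BJ)/def2-SVP in the gas phase. With the second basis set the result is a 19.2 kcal/mol barrier in electronic energy above the separated molecules at M06-2X/6-311+G(d,p)//B3LYP-D3(BJ)/def2-SVP in the gas phase.

One level remains, and there the saddle point stands at a 16.1 kcal/mol barrier in electronic energy above the separated molecules at PBE0-D3(BJ)/def2-TZVP//B3LYP-D3(BJ)/def2-SVP in the gas phase.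

What does the ring closure give back? In the same order of levels, the reaction energies begin with a -41.4 kcal/mol reaction energy in electronic energy between the separate, relaxed molecules of the two sides at B3LYP-D3(BJ)/def2-SVP in the gas phase. Next stands a -33.2 kcal/mol reaction energy in electronic energy between the separate, relaxed molecules of the two sides at B3LYP/def2-SVP//B3LYP-D3(BJ)/def2-SVP in the gas phase. The following two levels give a -47.9 kcal/mol reaction energy in electronic energy between the separate, relaxed molecules of the two sides at M06-2X/6-31G(d)//B3LYP-D3(BJ)/def2-SVP in the gas phase and a -43.2 kcal/mol reaction energy in electronic energy between the separate, relaxed molecules of the two sides at M06-2X/6-311+G(d,p)//B3LYP-D3(BJ)/def2-SVP in the gas phase. The remaining level gives a -45.7 kcal/mol reaction energy in electronic energy between the separate, relaxed molecules of the two sides at PBE0-D3(BJ)/def2-TZVP//B3LYP-D3(BJ)/def2-SVP in the gas phase.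

How does each barrier stand against that of the geometries' own level? Set against B3LYP-D3(BJ)/def2-SVP, B3LYP/def2-SVP//B3LYP-D3(BJ)/def2-SVP raises the barrier, counted from the separated molecules, by 8.4 kcal/mol, both in electronic energy in the gas phase. Set against B3LYP-D3(BJ)/def2-SVP, M06-2X/6-31G(d)//B3LYP-D3(BJ)/def2-SVP raises the barrier, counted from the separated molecules, by 1.5 kcal/mol, both in electronic energy in the gas phase. Set against B3LYP-D3(BJ)/def2-SVP, M06-2X/6-311+G(d,p)//B3LYP-D3(BJ)/def2-SVP raises the barrier, counted from the separated molecules, by 3.2 kcal/mol, both in electronic energy in the gas phase. Set against B3LYP-D3(BJ)/def2-SVP, PBE0-D3(BJ)/def2-TZVP//B3LYP-D3(BJ)/def2-SVP moves the barrier, counted from the separated molecules, by 0.1 kcal/mol, which counts as about the same, both in electronic energy in the gas phase.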